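A: Start from the drawing, `C1CC1[C:9]([O:1][CH2:8][CH:7]=[CH2:6])=[CH2:2]`. O1 links the methylene carbon C8 to C9. C9 carries a cyclopropyl ring and a double bond to the terminal methylene C2. C8 sits next to the vinyl pair C7 and C6.
B: Which bonds must change to reach `C1CC1[C:9](=[O:1])[CH2:2][CH2:6][CH:7]=[CH2:8]`?
A: C2-C6 forms and O1-C8 breaks. C9-O1 rises to a double bond, and C2-C9 drops to a single bond. C8-C7 rises to a double bond, and C7-C6 drops to a single bond. The reacting atoms form a ring of six atoms at the transition state, in the boat shape.
B: What would one expect for the energies from the structures alone?
A: The forecaster reasoned that a chair would set the baseline and that the boat should cost extra through eclipsing of the two fragments. It thought the cyclopropyl group on C9 should take a small amount off again. The forecaster judged that trading the carbon-carbon double bond for a carbonyl should release energy.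
B: Then fix the convention.
A: What follows is electronic energy at ωB97M-V/def2-TZVP on geometries from B3LYP-D3(BJ)/def2-SVP in the gas phase wherever nothing else is named, with each barrier counted from the reactant at its lowest located minimum. The saddle point stands at a barrier in electronic energy above the reactant at its lowest located minimum at ωB97M-V/def2-TZVP//B3LYP-D3(BJ)/def2-SVP in the gas phase that comes to 33.7 kcal/mol.
B: And the verdict on that?
A: On the height of the climb, the blind forecast of 35.0 kcal/mol for the barrier in electronic energy above the reactant at its lowest located minimum at ωB97M-V/def2-TZVP//B3LYP-D3(BJ)/def2-SVP in the gas phase lies 1.3 kcal/mol over the calculated value and counts as a hit.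
B: The other side of the step?
A: The blind forecast of -20.0 kcal/mol for the reaction energy in electronic energy between the separate, relaxed molecules of the two sides at ωB97M-V/def2-TZVP//B3LYP-D3(BJ)/def2-SVP in the gas phase lies 3.3 kcal/mol over the calculated value.
B: Now change the kind of energy, one step at a time.
A: With the vibrations' ground level counted in, going from electronic energy to electronic energy with zero-point energy at B3LYP-D3(BJ)/def2-SVP in the gas phase lowers the barrier, counted from the reactant at its lowest located minimum, by 1.3 kcal/mol. Next, going from electronic energy to enthalpy at B3LYP-D3(BJ)/def2-SVP in the gas phase lowers the barrier, counted from the reactant at its lowest located minimum, by 1.7 kcal/mol.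
B: And the harmonic free energy?
A: There the calculation has a barrier in free energy (harmonic, 1 atm) above the reactant at its lowest located minimum at ωB97M-V/def2-TZVP//B3LYP-D3(BJ)/def2-SVP in the gas phase that comes to 33.4 kcal/mol.
B: What does the treatment after Grimme alter?
A: Each vibration's entropy is placed between that of a harmonic oscillator and that of a free rotor, closer to the rotor the softer the vibration, while zero-point energy and enthalpy stay harmonic.
B: With that, and the other standard state?
A: The same saddle point then carries a barrier in free energy (low modes after Grimme, 1 M) above the reactant at its lowest located minimum at ωB97M-V/def2-TZVP//B3LYP-D3(BJ)/def2-SVP in the gas phase that comes to 33.0 kcal/mol.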